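Three bonds to deal with in `Cc1ccc(C[CH2:7][C:1](=O)[CH:9]=[N+:3]=[N-:2])cc1>>Cc1ccc(C[CH2:7][CH:9]=[C:1]=O)cc1.[N:3]#[N:2]`: C7-C9 has to form, C7-C1 has to break and C9-N3 has to break. Start with the left side. `Cc1ccc(C[CH2:7][C:1](=O)[CH:9]=[N+:3]=[N-:2])cc1` is a diazoketone. A six-membered carbon ring carries a methyl group at one end and, para to it, a two-carbon chain. That chain ends at C7, the methylene carbon joined to the carbonyl carbon C1. On the other side of C1 stands C9, which bears one hydrogen and the diazo unit. In that unit C9 is double-bonded to N3 and N3 is double-bonded to N2; N3 carries the formal plus charge and N2 the formal minus charge.

Now the right side. C1 keeps its oxygen and keeps C9, but C7 is no longer attached to it: C7 stands on C9. The methylene carbon, with its whole chain, has changed places, going from the carbonyl carbon to the neighbouring carbon. C9 keeps its hydrogen and has given up its nitrogen. The two nitrogens go off as a free molecule, `[N:3]#[N:2]`, and the N3-N2 link, drawn double on the left, is drawn triple on the right. C1-C9 rises to a double bond, and with the oxygen on C1 that gives the ketene `Cc1ccc(C[CH2:7][CH:9]=[C:1]=O)cc1`, where C9 is double-bonded to C1 and C1 is double-bonded to oxygen. Neither product carries a formal charge. The six-membered ring and its methyl group have no labelled atom and no bond on the list of changes.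

What does it cost to reach the saddle point of this shift?

Each number in a solvent rests on single points at the gas-phase geometries, in electronic energy at B3LYP-D3(BJ)/def2-SVP, and is set against the gas phase; the barrier is counted from the minimum at the reactant end of the path; up to 0.5 kcal/mol counts as about the same. For this step the calculation finds a barrier of 43.0 kcal/mol in the gas phase. With the conductor-like model, acetonitrile lowers the barrier by 0.4 kcal/mol; toluene lowers it by 0.3 kcal/mol: both count as about the same as in the gas phase. With SMD, acetonitrile raises the barrier by 0.4 kcal/mol; toluene raises it by 0.9 kcal/mol: the first counts as about the same as in the gas phase. The two continuum models part most for toluene: SMD gives a barrier 1.2 kcal/mol higher than the conductor-like model. By charge is meant the IAO charge. The labelled atoms are the carbonyl carbon C1, the methylene carbon C7, the diazo carbon C9 and the two nitrogens N3 and N2; at them C7-C9 forms, C7-C1 and C9-N3 break, C1-C9 rises to a double bond and N3-N2 goes from double to triple as drawn. At the transition state the labelled atoms bear 0.33 e less charge, signs aside, than at the reactant end of the path. Of every 100 steps computed alike whose labelled atoms bear over 0.10 e less charge, signs aside, at the transition state, acetonitrile in the conductor-like model lowers the barrier in 31, leaves it about the same in 36 and raises it in 33: this step is one of the 36 with about the same barrier; in SMD acetonitrile leaves this step's barrier about the same. B3LYP-D3(BJ)/def2-SVP puts this step's gas-phase barrier too high: on the same geometries ωB97M-V/def2-TZVP gives 32.6 kcal/mol.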